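The groups at the reacting atoms can be read directly from the drawing: `COC(=O)C[C:3]#[N+:8][S-:5].FC(F)[C:7]#[CH:2]>>COC(=O)C[c:3]1[n:8][s:5][c:7](C(F)F)[cH:2]1`. In `COC(=O)C[C:3]#[N+:8][S-:5]`, C3 carries a methylene group, and that methylene is joined to the carbonyl carbon of a methyl ester. C3 is triply bonded to N8, which bears a formal positive charge, and N8 is bonded to S5, a terminal sulfur with a formal negative charge. In `[CH:2]#[C:7]C(F)F`, C7 and C2 are the two ends of a carbon-carbon triple bond. C2 is a terminal carbon bearing one hydrogen, and C7 bears a difluoromethyl group, whose carbon holds two fluorines and a hydrogen. The step drawn here, read from left to right, is a 1,3-dipolar cycloaddition of a nitrile sulfide to an alkyne. Two bonds form in this step, and each joins an end of the three-atom unit C3, N8, S5 to an end of the alkyne. C3-C2 forms between the carbon of the nitrile sulfide and the hydrogen-bearing alkyne carbon. S5-C7 forms between the sulfur and the alkyne carbon that holds the difluoromethyl group. No bond breaks outright: C3-N8 and C2-C7, each drawn triple in its reactant, remain as bonds of the product, where they are drawn as ring bonds. No atom leaves, and the ester and the difluoromethyl group take no part in the bond changes as drawn. The product, `COC(=O)C[c:3]1[cH:2][c:7](C(F)F)[s:5][n:8]1`, has a new five-membered ring, closed through C3, N8, S5, C7 and C2. In it C3 bears the methylene and its ester, C7 the difluoromethyl group and C2 its hydrogen, while S5 has N8 and C7 as its ring neighbours and the formal charges of the nitrile sulfide are gone. The geometries come from B3LYP-D3(BJ)/def2-SVP; the barriers, electronic energies in the gas phase, count from the separated molecules. From M06-2X/def2-TZVP to ωB97M-V/def2-TZVP this step's barrier goes from 8.4 kcal/mol to 7.3 kcal/mol: by -1.1 kcal/mol. The 298 steps of its class computed alike show -1.8 kcal/mol in the median for that change, eight of ten between -2.5 kcal/mol and -1.2 kcal/mol: this step lies over the upper end of that span. In eight of ten or more of these steps the class's median, added to the barrier at M06-2X/def2-TZVP, gave the barrier at ωB97M-V/def2-TZVP to within 0.7 kcal/mol: on a next step of the class computed alike allow for that much. Held against this step: the sum, 6.6 kcal/mol, lies 0.7 kcal/mol from the barrier at ωB97M-V/def2-TZVP, 7.3 kcal/mol: inside the allowance.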